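`C[C:2](=[O:3])[O:4][C@@H:8](C(F)(F)F)[CH2:1]C#N`

A: Start with what sits on the reacting carbons. C8 carries the trifluoromethyl group and the ester oxygen O4, and C1 next to it carries the cyano group and H1. C2 of the ester group holds the carbonyl oxygen O3 and is joined to O4. The reaction as drawn is `C[C:2](=[O:3])[O:4][C@@H:8](C(F)(F)F)[CH2:1]C#N>>C[C:2]([OH:3])=[O:4].N#C/[CH:1]=[CH:8]/C(F)(F)F`. The step drawn here, read from left to right, is an ester pyrolysis (syn elimination of an acid from a carboxylic or carbonic ester).

B: Which bonds must change?

A: As drawn, H1-O3 forms, H1-C1 breaks and C8-O4 breaks. C1-C8 rises to a double bond, O4-C2 rises to a double bond and C2-O3 drops to a single bond. At the transition state the reacting atoms form a ring of six atoms.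

B: What would one expect from the structures alone?

A: The forecaster reasoned that the path should pass through a single saddle with no intermediate. The forecaster thought the trifluoromethyl group on C8 would destabilise positive charge there and raise the barrier. It reasoned that the cyano group on C1 would make H1 more acidic and lower the barrier somewhat.

B: And the balance of the two?

A: The forecaster expected them to cancel roughly, with a slight net increase in the barrier. The forecaster also expected H1-C1 to change before H1-O3. The transition state should be central in overall progress.

B: Then on to the calculation.

A: Energies are given in electronic energy at B3LYP-D3(BJ)/def2-SVP in the gas phase and a barrier is counted from the minimum at the reactant end of the path, unless something else is named. The bond orders are of Wiberg's kind, in the IAO basis. Look at H1 and C8-O4: once 24% of the stretch of the path in which the bonds change lies behind, the electronic energy at B3LYP-D3(BJ)/def2-SVP in the gas phase has come to 24.3 kcal/mol above the minimum at the reactant end of the path; H1-O3 measures 1.53 Å (bond order 0.14), H1-C1 measures 1.12 Å (0.73), C8-O4 measures 1.64 Å (0.81).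

B: Where does the transition state lie?

A: The transition state comes at 41% of the stretch of the path in which the bonds change. On its position, the blind forecast that the transition state would be central holds: at the transition state the three forming and breaking bonds stand, on average, at 59% of their change in bond order; under 40% counts as early and over 60% as late, so it is central; the per cent of the stretch measures something else, the place on the way.

B: How high is it?

A: The calculation gives a barrier of 43.1 kcal/mol at ωB97M-V/def2-TZVP//B3LYP-D3(BJ)/def2-SVP in the gas phase, in electronic energy, above the minimum at the reactant end of the path. Beside it stands a barrier of 39.6 kcal/mol at B3LYP-D3(BJ)/def2-SVP in the gas phase, in electronic energy, above the minimum at the reactant end of the path. The blind forecast of 46.0 kcal/mol for the barrier in electronic energy above the minimum at the reactant end of the path at B3LYP-D3(BJ)/def2-SVP in the gas phase came out 6.4 kcal/mol too high.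

B: Do the bonds change together or one after the other?

A: H1-O3 is half changed at 36% of the stretch of the path in which the bonds change, and H1-C1 is half changed at 36% of that stretch. For the carbon-oxygen bond, C8-O4 is half changed at 45% of that stretch. The blind forecast that H1-C1 would change before H1-O3 along the path stays open: the calculation does not settle it.

B: And beyond the saddle?

A: Look again at H1-O3 and C8-O4: once 51% of the stretch of the path in which the bonds change lies behind, the electronic energy at B3LYP-D3(BJ)/def2-SVP in the gas phase has come to 37.6 kcal/mol above the minimum at the reactant end of the path; H1-O3 measures 1.02 Å (bond order 0.67), H1-C1 measures 1.68 Å (0.15), C8-O4 measures 1.82 Å (0.39). At 51% of that stretch the path is not yet at its end: the energy there lies 30.3 kcal/mol above the minimum at the product end of the path. The calculation finds a 7.3 kcal/mol reaction energy at B3LYP-D3(BJ)/def2-SVP in the gas phase, in electronic energy, between the minima at the two ends of the path.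

B: How many stages does the path run in?

A: The blind forecast that the path would run in one stage holds: the path runs in one stage.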